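`C/[C:6](CC#N)=[S+:7]\[O-:9].c1coc([C:1]#[CH:2])n1`

Start with what the drawings show. In `C/[C:6](CC#N)=[S+:7]\[O-:9]` the carbon C6 carries a methyl group and a cyanomethyl group and is double-bonded to S7, and S7 carries the oxygen O9. The alkyne partner has a plain hydrogen on its end carbon C2. On C1 it carries the one thing that is changed: an oxazol-2-yl ring in `[CH:2]#[C:1]c1ncco1`, a trifluoromethyl group in `[CH:2]#[C:1]C(F)(F)F`. C6-C2 forms and O9-C1 forms, and these two new bonds close a ring of five atoms that also holds S7, as in `C[C@@:6]1(CC#N)[CH:2]=[C:1](c2ncco2)[O:9][S:7]1`. The changed group sits directly on C1, an atom that gains a bond.

The forecaster reasoned that the barrier would be set by how well the alkyne accepts electron density and by how well the group on C1 stabilises the charge building there. The trifluoromethyl group was thought to pull density out of the alkyne and to offer no conjugation. Its fluorines were expected to repel the approaching O9. The forecaster expected the oxazol-2-yl ring to give much the same pull and also to spread charge into the ring. The forecaster concluded that the oxazol-2-yl member would have the lower barrier and guessed at the gap between the two.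

Energies are given in electronic energy at ωB97M-V/def2-TZVP//B3LYP-D3(BJ)/def2-SVP in the gas phase, unless something else is named, and a barrier is counted from the separated molecules. Now the order of the two barriers. The blind forecast that the oxazol-2-yl member would have the lower barrier does not hold: the barrier in electronic energy above the separated molecules at ωB97M-V/def2-TZVP//B3LYP-D3(BJ)/def2-SVP in the gas phase for the trifluoromethyl member, 21.9 kcal/mol, is lower than that for the oxazol-2-yl member, 23.2 kcal/mol. As for the size of the gap, the blind forecast of 2.0 kcal/mol for the gap by which the oxazol-2-yl member would lie below the other, both barriers taken in electronic energy above the separated molecules at ωB97M-V/def2-TZVP//B3LYP-D3(BJ)/def2-SVP in the gas phase, came out 3.3 kcal/mol too large. Going from the trifluoromethyl group to the oxazol-2-yl ring on C1, the barrier in electronic energy above the separated molecules at ωB97M-V/def2-TZVP//B3LYP-D3(BJ)/def2-SVP in the gas phase of the oxazol-2-yl member lies 1.3 kcal/mol above that of the trifluoromethyl member.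

Turning to the two transition states, the bond orders are of Wiberg's kind, in the IAO basis and the charges are IAO charges, at B3LYP-D3(BJ)/def2-SVP. The group sits on C1. The bond to look at next is O9-C1. O9-C1 at the transition state of the trifluoromethyl member, 2.11 Å, is shorter than that bond at the transition state of the oxazol-2-yl member, 2.47 Å. Then comes the new bond at the other end of the alkyne. C6-C2 at the transition state of the trifluoromethyl member, 2.25 Å, is longer than that bond at the transition state of the oxazol-2-yl member, 2.07 Å. Within the oxazol-2-yl member, C6-C2 is further along than O9-C1 at the transition state of the oxazol-2-yl member. On the path as a whole, the transition state is early in both members.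

Now the atoms of the oxygen bond. The charge on O9 at the transition state of the oxazol-2-yl member, -0.72 e, is more negative than that at the transition state of the trifluoromethyl member, -0.67 e, and the charge on C1 at the transition state of the oxazol-2-yl member, 0.02 e, is more positive than that at the transition state of the trifluoromethyl member, -0.02 e. Turning to the other pair of reacting atoms, the two members are about the same in the charge on C6 and the charge on C2, all at the transition state. At the end of the step, the reaction energy in electronic energy between the separate, relaxed molecules of the two sides at ωB97M-V/def2-TZVP//B3LYP-D3(BJ)/def2-SVP in the gas phase for the trifluoromethyl member, -54.3 kcal/mol, is lower than that for the oxazol-2-yl member, -52.9 kcal/mol. With the geometry's own method, the barrier in electronic energy above the separated molecules at B3LYP-D3(BJ)/def2-SVP in the gas phase for the trifluoromethyl member, 12.7 kcal/mol, and that for the oxazol-2-yl member, 12.7 kcal/mol, are about the same.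

And the O9-C1 distance at the transition state, how does it go with the barrier?

In this pair the lower barrier in electronic energy above the separated molecules at ωB97M-V/def2-TZVP//B3LYP-D3(BJ)/def2-SVP in the gas phase goes with the shorter O9-C1 distance at the transition state.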